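What sits on and next to the reacting atoms in `CO[C@:9]1(c2ccncc2)[CH:6]=[CH:3][C:4]1=O>>CO/[C:9](c1ccncc1)=[CH:6]\[CH:3]=[C:4]=O`? C9 is a stereocentre that bears no hydrogen. It carries a methoxy group through its oxygen and a pyridine ring joined through the carbon opposite the ring nitrogen, and it is bonded to C4 and C6. C4 is a carbonyl carbon, with its oxygen as its one group outside the ring. C3 and C6 each bear one hydrogen.

As drawn, from left to right, this step is an electrocyclic ring opening of a cyclobutenone to a vinylketene.

What does the left-hand molecule look like around these atoms? It has a carbocycle of four atoms, which runs C9, C6, C3, C4 and back to C9. The double bond of this ring lies between C3 and C6. The carbonyl carbon C4 has single bonds to both of its ring neighbours, C3 and C9.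

Which bond is broken? One bond breaks, C4-C9, and no bond forms. The step has one molecule on each side, and the four former ring carbons make up an open chain in the order C9, C6, C3, C4. The methoxy group and the pyridine ring stay attached to C9 as drawn.

What happens to the three other bonds of the ring? C6-C9 rises to a double bond. C3-C6 drops to a single bond. C4-C3 rises to a double bond.

What does each reacting atom bear in the product? C4 now has two double bonds, one to C3 and one to its oxygen, and it is the central carbon of the ketene. C9 is no longer a stereocentre: it is an alkene carbon with the methoxy group and the pyridine ring. As drawn, the methoxy oxygen and C3 stand on the same side of the new double bond between C6 and C9.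

Counted from the minimum at the reactant end of the path; in this class one molecule passes through the saddle point; all at B3LYP-D3(BJ)/def2-SVP, geometries and harmonic frequencies too, as an ideal gas at 298.15 K and 1 atm. The Gibbs free energy of activation is the electronic barrier plus the changes in zero-point energy and thermal enthalpy, plus the entropy term, which is minus the temperature times the change in entropy. A correction of -1.5 kcal/mol leads from 26.0 kcal/mol in electronic energy to 24.5 kcal/mol in free energy. Four in five of 96 counted reactions of the class show a correction from -2.0 kcal/mol to -1.0 kcal/mol, median -1.4 kcal/mol; here it lies inside that range. What to try on a further reaction of the class: take off 1.4 kcal/mol, allow a margin of 0.6 kcal/mol; at least four cases in five stayed inside that. Here: 24.6 kcal/mol with the median correction, 24.5 kcal/mol by the calculation: 0.1 kcal/mol apart, inside the margin.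

How often such an estimate holds was counted on some computed cases of the class; for further cases it may hold less often.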